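`c1coc([C:6]([C:9]2=[C:1]([CH3:4])CCCC2)=[O:3])c1>>c1coc(/[C:6](=[C:9]2\CCCC[C:1]2=[CH2:4])[OH:3])c1`

`C1CC[C:9]([CH:6]=[O:3])=[C:1]([CH3:4])C1>>C1CC/[C:9](=[CH:6]/[OH:3])[C:1](=[CH2:4])C1`

Read from left to right, both reactions drawn here are of one class: each is a [1,5] sigmatropic shift of hydrogen from a methyl group, cis to the carbonyl group, to the oxygen of an enone or enal, giving a dienol.

Both reactions start from the same six-membered carbon ring, with a methyl group and a carbonyl group on the two carbons of its double bond. That double bond is C1-C9. C1 holds the methyl carbon C4, and C9 holds the carbonyl carbon C6, whose oxygen is O3. The hydrogen that changes place is H4, on C4. In both reactions H4-C4 breaks and H4-O3 forms. C4-C1 rises to a double bond, and so does C9-C6, while C1-C9 and C6-O3 each drop to a single bond. The one group that differs sits on C6. The 2-furyl member carries a furan ring there, joined through the ring carbon beside the furan oxygen, and the starting material is an enone. The hydrogen member carries a hydrogen there, and the starting material is an enal. C6 forms and breaks no bond as drawn, but it stands in the reacting chain, directly bonded to O3 and C9. Each product is a dienol: C4 is a methylene end on C1, and C6, outside the ring, holds the hydroxyl group and the varied group.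

Which barrier is the lower is said only for gaps over 1.0 kcal/mol; a barrier means, for both members, the height above the reactant at its lowest located minimum; the barriers are given at B3LYP-D3(BJ)/def2-SVP, in the gas phase, all of them; both kinds of energy rest on the geometries computed at B3LYP-D3(BJ)/def2-SVP, and the harmonic frequencies are computed there too; 298.15 K and 1 atm, ideal gas, are the conditions of the free energies.

In electronic energy the barrier is 27.2 kcal/mol for the 2-furyl member and 30.2 kcal/mol for the hydrogen member; between the two lies a gap of 3.0 kcal/mol, the 2-furyl member being the lower.

For the 2-furyl member the barrier in free energy is 26.0 kcal/mol, for the hydrogen member it is 28.3 kcal/mol; between the two lies a gap of 2.3 kcal/mol, the 2-furyl member being the lower.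

From electronic energy to free energy the 2-furyl member's barrier moves by -1.2 kcal/mol and the hydrogen member's by -1.9 kcal/mol; with its sign, as the hydrogen member's barrier less the 2-furyl member's, the gap reads +3.0 kcal/mol and then +2.3 kcal/mol: a move of 0.7 kcal/mol.

Over 199 counted pairs, made of 138 reactions of this class, the sizes of the moves have these medians: 1.6 kcal/mol for a barrier, 0.2 kcal/mol for a gap; for eight of ten gaps the move is 0.4 kcal/mol or less; of the 77 pairs whose gap is called in electronic energy, the order in free energy is the same in 66, the reverse in none and too close to call in 11; this pair is among those counted.

Turning to a further pair of the class, carry the gap over from electronic energy to free energy unchanged and allow 0.4 kcal/mol, which covers eight cases of ten; a barrier by itself moves by 1.6 kcal/mol in the median, at least twice as far as a gap (0.2 kcal/mol); none of these numbers says how accurate the harmonic treatment is.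

Worked on this pair: a move of 0.7 kcal/mol, beyond the allowance of 0.4 kcal/mol; the order of the two holds, with the 2-furyl member the lower in electronic energy as in free energy.

How often such an estimate holds was counted on some computed cases of the class; for further cases it may hold less often.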